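The groups on the reacting atoms can be read straight from the reaction as drawn: `COC(=O)C[N+:6](=[CH2:7])[O-:2].COB(OC)[C:9]#[CH:4]>>COB(OC)[C:9]1=[CH:4][O:2][N:6](CC(=O)OC)[CH2:7]1`. C7 is a methylene end with two hydrogens, double-bonded to N6. N6 carries the formal positive charge and bears O2, which carries the formal negative charge, and a methylene linked to the methyl ester group. On the alkyne, C9 bears the dimethoxyboryl group and C4 bears one hydrogen. The step drawn here, read from left to right, is a 1,3-dipolar cycloaddition of a nitrone to an alkyne. The bonds C7-C9 and O2-C4 form. C7-N6 drops to a single bond, and C9-C4 drops to a double bond. The product holds a five-membered ring.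

The forecaster mistook the carbon C7 for the nucleophilic end, which in a nitrone is the oxygen, and reasoned that the empty orbital on boron would make the alkyne a better partner for that carbon. It reasoned that the unsubstituted C7 and the activated alkyne should keep the barrier down, and it thought that bending the linear triple bond would cost some energy. The forecaster argued that exchanging the triple bond and the formal double bond of the nitrone for two new sigma bonds and a ring double bond should be downhill, and it expected little penalty from a five-membered ring.

What follows is electronic energy at ωB97M-V/def2-TZVP on geometries from B3LYP-D3(BJ)/def2-SVP in the gas phase, with each barrier counted from the separated molecules, wherever nothing else is named. The step faces a barrier of 8.8 kcal/mol above the separated molecules, in electronic energy at ωB97M-V/def2-TZVP//B3LYP-D3(BJ)/def2-SVP in the gas phase. The blind forecast of 15.0 kcal/mol for the barrier in electronic energy above the separated molecules at ωB97M-V/def2-TZVP//B3LYP-D3(BJ)/def2-SVP in the gas phase was 6.2 kcal/mol too high.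

Zero-point energy is the vibrational energy that a molecule retains even at its lowest vibrational level. With that term included, the step faces a barrier of 10.6 kcal/mol above the separated molecules, in electronic energy with zero-point energy at ωB97M-V/def2-TZVP//B3LYP-D3(BJ)/def2-SVP in the gas phase. Enthalpy brings a barrier of 9.8 kcal/mol above the separated molecules, in enthalpy at ωB97M-V/def2-TZVP//B3LYP-D3(BJ)/def2-SVP in the gas phase. The harmonic treatment of free energy brings a barrier of 25.2 kcal/mol above the separated molecules, in free energy (harmonic, 1 atm) at ωB97M-V/def2-TZVP//B3LYP-D3(BJ)/def2-SVP in the gas phase. The Grimme treatment of the low modes brings a barrier of 25.4 kcal/mol above the separated molecules, in free energy (low modes after Grimme, 1 atm) at ωB97M-V/def2-TZVP//B3LYP-D3(BJ)/def2-SVP in the gas phase. A change of standard state leads to a barrier of 23.5 kcal/mol above the separated molecules, in free energy (low modes after Grimme, 1 M) at ωB97M-V/def2-TZVP//B3LYP-D3(BJ)/def2-SVP in the gas phase. Its harmonic counterpart is a barrier of 23.3 kcal/mol above the separated molecules, in free energy (harmonic, 1 M) at ωB97M-V/def2-TZVP//B3LYP-D3(BJ)/def2-SVP in the gas phase.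

So far every barrier has been counted from the separated molecules. The complex of the two partners offers a second starting point. The step then faces a barrier of 14.0 kcal/mol above the complex of the two partners, in electronic energy at ωB97M-V/def2-TZVP//B3LYP-D3(BJ)/def2-SVP in the gas phase. Its free-energy counterpart is a barrier of 15.7 kcal/mol above the complex of the two partners, in free energy (low modes after Grimme, 1 M) at ωB97M-V/def2-TZVP//B3LYP-D3(BJ)/def2-SVP in the gas phase. Counted from the complex of the two partners the barrier in electronic energy at B3LYP-D3(BJ)/def2-SVP in the gas phase is 9.4 kcal/mol higher than counted from the separated molecules. The depth of the complex is no sharp number here: in a double-zeta basis close partners borrow each other's basis functions, and that lowers both the complex and the transition state by a few kcal/mol against the separated molecules.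

What remains is where the step leads. The path has a -46.4 kcal/mol reaction energy between the minima at the two ends of the path, in electronic energy at ωB97M-V/def2-TZVP//B3LYP-D3(BJ)/def2-SVP in the gas phase. The same path has a -43.4 kcal/mol reaction energy between the minima at the two ends of the path, in electronic energy at B3LYP-D3(BJ)/def2-SVP in the gas phase. The step has a -51.5 kcal/mol reaction energy between the separate, relaxed molecules of the two sides, in electronic energy at ωB97M-V/def2-TZVP//B3LYP-D3(BJ)/def2-SVP in the gas phase. The blind forecast of -40.0 kcal/mol for the reaction energy in electronic energy between the separate, relaxed molecules of the two sides at ωB97M-V/def2-TZVP//B3LYP-D3(BJ)/def2-SVP in the gas phase was 11.5 kcal/mol too high.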